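Problem as set: take the step `C[CH:2](CC[O+:7]=[CH-:9])[CH3:5]>>C[C@H:2]1CC[O:7][C@H:9]1[CH3:5]`, in which an open chain closes to a five-membered ring ether. How high is the barrier, and what is the reaction energy? The convention for the answer: unless something else is named, an energy here is an enthalpy at ωB97X-D3/def2-TZVP in the gas phase, and a barrier is counted from the reactant as the data set optimised it. The saddle point and the energies at ωB97X-D3/def2-TZVP come from the data set of Grambow, Pattanaik and Green, which checked that the motion of the imaginary mode fits the bonds that change and reports no path followed down from the saddle point; ours, on the data set's geometries, are the bond orders, the charges and any energy named at B3LYP-D3(BJ)/def2-SVP. The data set lists this step in the opposite direction: the side told here as the reactant is the one that it lists as the product, and the barrier told here is counted from the data set's own energies of the saddle point and of that side.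

Solution, reading the drawn structures. In the reactant `C[CH:2](CC[O+:7]=[CH-:9])[CH3:5]`, C9 carries one hydrogen and is bonded to O7 alone; it is drawn with a formal negative charge and O7 with a formal positive one. Two methylene groups tie O7 to C2, and C2 carries two methyl groups, one of which is C5. In the product `C[C@H:2]1CC[O:7][C@H:9]1[CH3:5]`, C9 is bonded to O7, to C2 and to C5, and the formal charges are gone. So three things must change between the two pictures: C2-C5 breaks, C2-C9 forms and C9-C5 forms. C2-C9 is the ring-closing bond, and the ring holds C2, two methylene carbons, O7 and C9, so five atoms. The reacting atoms C2, C5 and C9 make a three-membered ring at the transition state.

What would one expect before seeing any number? The forecaster pictured C9 as a divalent carbon steadied by donation from the oxygen lone pair, and it reasoned that such a carbon would be sluggish toward a saturated bond. The forecaster argued that a methyl group should be poor at bridging two carbons because it has no lone pair or pi system to offer. It reasoned that the breaking bond would therefore have to be stretched a good deal at the saddle point, and that the ring-closing distance should be somewhat longer than that. On the energy, the forecaster thought that the large energy release would help only slightly, since a strong bond must break and the oxygen stabilisation would have to be given up. The forecaster assumed that the two-methylene tether would allow easy ring closure, and it concluded that the barrier should be high without being extreme.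

Now the geometry. For reference, the calculation gives C2-C5 at 1.53 Å in the reactant as the data set optimised it. At the saddle point it gives 2.02 Å for C2-C5 and 2.31 Å for C2-C9 and 1.92 Å for C9-C5 at the transition state. On the breaking bond: the forecast of 1.98 Å for C2-C5 is 0.04 Å shorter than the calculated value and counts as a hit. On the ring-closing bond: the forecast of 2.15 Å for C2-C9 is 0.16 Å shorter than the calculated value. The two new bonds in the finished ring come out as C2-C9 at 1.54 Å in the product as the data set optimised it and C9-C5 at 1.52 Å.

How far has each bond come? A note on definitions: bond orders are Wiberg bond orders in the IAO basis and charges are IAO charges, at B3LYP-D3(BJ)/def2-SVP on the data set's geometries. The calculation gives C2-C5 with a bond order of 0.49 at the transition state, C2-C9 with a bond order of 0.37 and C9-C5 with a bond order of 0.55. As shares of the whole change: C2-C5 has made 52% of its change in bond order, C2-C9 has made 38% of its change in bond order, and C9-C5 has made 54% of its change in bond order. For the methyl carbon's two bonds: C9-C5 and C2-C5 are about equally far along at the transition state. Averaged, the three forming and breaking bonds have made 48% of their change in bond order on average at the transition state, and the saddle point is central. The oxygen side is worth a look too, where the calculation gives O7-C9 with a bond order of 1.23 at the transition state. Charges on the three-ring atoms: the calculation gives -0.13 e on C9 in the reactant as the data set optimised it and -0.12 e on C9 at the transition state.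

Finally the energies. The calculation gives a 69.4 kcal/mol barrier in enthalpy at ωB97X-D3/def2-TZVP in the gas phase (above the reactant as the data set optimised it). On the barrier: the blind forecast of 40.0 kcal/mol for the barrier in enthalpy at ωB97X-D3/def2-TZVP in the gas phase (above the reactant as the data set optimised it) lies 29.4 kcal/mol under the calculated value. For the two sides the calculation gives a reaction energy in enthalpy at ωB97X-D3/def2-TZVP in the gas phase (between the two sides as the data set optimised them) that comes to -68.0 kcal/mol. The way back has a reverse barrier of 137.4 kcal/mol in enthalpy at ωB97X-D3/def2-TZVP in the gas phase (above the product as the data set optimised it).

The answer: a barrier of 69.4 kcal/mol in enthalpy at ωB97X-D3/def2-TZVP in the gas phase (above the reactant as the data set optimised it); a reaction energy of -68.0 kcal/mol in enthalpy at ωB97X-D3/def2-TZVP in the gas phase (between the two sides as the data set optimised them).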